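`C[C:3](=O)[C@@H:8](O)N[CH:9]=[CH2:2]>>C[C:3](=O)[CH2:2][C@H:9]1N[C@@H:8]1O` As drawn, the open-chain reactant joins an acetyl group, a carbinol carbon bearing a hydroxyl group, an amine nitrogen and a vinyl group, and the product is a three-membered ring of two carbons and the nitrogen with an acetonyl side chain. C8-C9 forms, C3-C2 forms, and C8-C3 breaks. Has the new bond between the acetyl carbonyl carbon and the terminal vinyl carbon come furthest at the transition state, or one of the other two?

In the order reactant end of the path, transition state, product end, the bonds that change have these Wiberg orders (IAO basis, at B3LYP-D3(BJ)/def2-SVP): C8-C9 0.00, 0.28, 0.95; C3-C2 0.01, 0.61, 0.98; C8-C3 0.91, 0.51, 0.00; C9-C2 1.85, 1.22, 0.99. Among these, of the bonds that form or break, C3-C2, which forms, has come furthest at the transition state, 62% of its change in bond order, and C8-C9, which forms, least, 30%. C3-C2 joins the carbonyl carbon of the acetyl group to the methylene end of the vinyl group, while C8-C9 closes the ring between the carbinol carbon and the vinyl carbon next to nitrogen. A synchronicity of 1 would mean that the bonds that form or break (C8-C9, C3-C2 and C8-C3) have all gone through the same share of their change in bond order at the transition state; it is 0.82, and the bonds that only change their order are not counted in it. In the mode that belongs to the single imaginary frequency of 877i cm-1 at the transition state, C3-C2 has the largest share of the stretching of the three forming and breaking bonds: 42%.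

Again reactant end, transition state, product end of the path: the labelled atoms' IAO charges, at B3LYP-D3(BJ)/def2-SVP, in e: C8 0.15, 0.08, 0.18; C3 0.37, 0.35, 0.39; C2 -0.38, -0.35, -0.30; C9 -0.03, 0.12, -0.05. C9 is the inner carbon of the vinyl group, bonded to the amine nitrogen, and it becomes a ring carbon in the product; in the calculation, C9 is more positive at the transition state than at either end of the path: by 0.15 e than at the reactant end, by 0.17 e than at the product end. Reactant end of the path, transition state, product end: in that order, the sum of the Wiberg orders of the changing bonds that end at one atom: C9 (C8-C9 and C9-C2): 1.85, 1.50, 1.94, the transition state's the lowest of the three. Where a labelled carbon or hydrogen atom with two or more changing bonds is more positive at the transition state than at either end of the path, the sum of these bonds' orders is lowest at the transition state, by 0.10 or more against both ends, in 84 of every 100 such atoms in the steps computed for this set as this one was, neither lowest nor highest by that much in 15, and highest in 1; C9 belongs to the 84 with the lowest sum at the transition state.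

For this migration of the acetyl group through a ring of four reacting atoms, the calculation gives a barrier of 77.8 kcal/mol in electronic energy above the minimum at the reactant end of the path at ωB97M-V/def2-TZVP//B3LYP-D3(BJ)/def2-SVP in the gas phase.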